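`C=C/[CH:8]=[N+:3](\C)[CH2-:6].CS[C:9]#[C:5]C`

On the ylide `C=C/[CH:8]=[N+:3](/[CH2-:6])C`, C8 carries a two-carbon alkene arm, N3 carries a methyl group and C6 is a bare methylene end. The alkyne partner has a methyl group on C5 in all four members, and the group that varies stands directly on C9. The methylthio member, `C[C:5]#[C:9]SC`, and the methoxy member, `C[C:5]#[C:9]OC`, attach C9 to a heteroatom, sulfur and oxygen respectively. The trifluoromethyl member, `C[C:5]#[C:9]C(F)(F)F`, and the hydroxymethyl member, `C[C:5]#[C:9]CO`, attach C9 to a carbon, which bears three fluorine atoms in trifluoromethyl and a single oxygen in hydroxymethyl. The reaction as drawn for the methylthio member is `C=C/[CH:8]=[N+:3](\C)[CH2-:6].CS[C:9]#[C:5]C>>C=C[C@H:8]1[N:3](C)[CH2:6][C:5](C)=[C:9]1SC`. Two bonds form, C8-C9 and C6-C5, and the reacting atoms form a ring of five atoms at the transition state. In the drawn product, C8-N3 drops to a single bond and C9-C5 drops to a double bond.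

The forecaster reasoned that an electron-rich dipole would react most easily with the alkyne whose empty orbital lay lowest. The forecaster expected the trifluoromethyl group to make its alkyne the most electrophilic of the four and to give the lowest barrier. The hydroxymethyl group was thought to leave the alkyne close to an ordinary alkyl-substituted one, and its member should come next. The methylthio group should donate only weakly into the triple bond, which would place its member somewhat above the hydroxymethyl member. The forecaster expected the methoxy group to donate most strongly and to raise the empty orbital, and its member should carry the highest barrier.

For what follows, the level is ωB97M-V/def2-TZVP//B3LYP-D3(BJ)/def2-SVP in the gas phase, the energies are given in electronic energy and a barrier is counted from the separated molecules, unless something else is named. The blind forecast that the barriers would rise in the order the trifluoromethyl member, the hydroxymethyl member, the methylthio member and the methoxy member does not hold: in rising order of the barrier in electronic energy above the separated molecules at ωB97M-V/def2-TZVP//B3LYP-D3(BJ)/def2-SVP in the gas phase: the trifluoromethyl member, -2.7 kcal/mol; the methylthio member, -0.4 kcal/mol; the hydroxymethyl member, 0.8 kcal/mol; the methoxy member, 2.6 kcal/mol. The calculation has a range of 5.3 kcal/mol between the lowest and the highest value of the barrier in electronic energy above the separated molecules at ωB97M-V/def2-TZVP//B3LYP-D3(BJ)/def2-SVP in the gas phase in the series.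

For the structures at the saddle point, bond orders are Wiberg bond orders in the IAO basis and charges are IAO charges, at B3LYP-D3(BJ)/def2-SVP. The transition state is early in all four members. At the varied carbon, the optimised structures show C8-C9 at 2.69 Å at the transition state of the methylthio member and C8-C9 at 2.66 Å at the transition state of the trifluoromethyl member. The remaining two members show C8-C9 at 2.58 Å at the transition state of the hydroxymethyl member and C8-C9 at 2.46 Å at the transition state of the methoxy member. At the transition state of the trifluoromethyl member, C6-C5 and C8-C9 are about equally far along, and C6-C5 and C8-C9 are about equally far along at the transition state of the methoxy member. For the methylthio member, C8-C9 has covered 13% of the way to its product bond order at the transition state of the methylthio member, and C6-C5 has covered 22% of the way to its product bond order. For the hydroxymethyl member, C8-C9 has covered 17% of the way to its product bond order at the transition state of the hydroxymethyl member, and C6-C5 has covered 24% of the way to its product bond order.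

The next quantity to consider is the energy of the whole reaction. In rising order of the reaction energy in electronic energy between the separate, relaxed molecules of the two sides at ωB97M-V/def2-TZVP//B3LYP-D3(BJ)/def2-SVP in the gas phase: the methoxy member, -90.4 kcal/mol; the trifluoromethyl member, -87.2 kcal/mol; the methylthio member, -83.8 kcal/mol, and the hydroxymethyl member, -83.6 kcal/mol, about the same. Does the reaction energy go along with the barrier here? Among the four members, in three of the five pairs that differ in both, the lower barrier in electronic energy above the separated molecules at ωB97M-V/def2-TZVP//B3LYP-D3(BJ)/def2-SVP in the gas phase goes with the higher reaction energy between the separate, relaxed molecules of the two sides, in the other two with the lower: the two do not go one way together; in one further pair the barrier differs though the reaction energy does not.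

Now the charges on the two alkyne carbons, starting at C9. In rising order of the charge on C9 at the transition state: the methylthio member, -0.28 e; the trifluoromethyl member, -0.18 e; the hydroxymethyl member, -0.13 e; the methoxy member, 0.08 e. Does the charge on C9 go along with the barrier? Among the four members, in five of the six pairs that differ in both, the lower barrier in electronic energy above the separated molecules at ωB97M-V/def2-TZVP//B3LYP-D3(BJ)/def2-SVP in the gas phase goes with the more negative charge on C9 at the transition state, in the other one with the more positive.

The neighbouring atom is C5. In rising order of the charge on C5 at the transition state: the methoxy member, -0.17 e; the methylthio member, -0.09 e, and the hydroxymethyl member, -0.08 e, about the same; the trifluoromethyl member, 0.00 e. And does the charge on C5 go along with the barrier? Among the four members, in every pair that differs in both, the lower barrier in electronic energy above the separated molecules at ωB97M-V/def2-TZVP//B3LYP-D3(BJ)/def2-SVP in the gas phase goes with the more positive charge on C5 at the transition state; in one further pair the barrier differs though that charge does not.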